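Read as drawn, the groups on and next to the reacting atoms stand out in `O=C[C:8]1=[CH:6][CH2:9][S:7](=O)(=O)[CH2:3][CH:4]=[CH:10]1>>O=C/[C:8]([CH:6]=[CH2:9])=[CH:10]/[CH:4]=[CH2:3].O=[S:7]=O`. As drawn, from left to right, this step is a cheletropic loss of sulfur dioxide from a 2,7-dihydrothiepine 1,1-dioxide to a hexa-1,3,5-triene whose middle double bond is cis along the chain.

The reactant `O=C[C:8]1=[CH:6][CH2:9][S:7](=O)(=O)[CH2:3][CH:4]=[CH:10]1` is a seven-membered ring of six carbon atoms and one sulfur atom. S7 belongs to a sulfonyl group: it bears two doubly bonded oxygen atoms, and its two other bonds run to the methylene carbons C9 and C3. Each of these methylene carbons has an alkene carbon as its neighbour in the ring, C6 beside C9 and C4 beside C3. C6 and C4 each bear one hydrogen atom, and so does C10. C8 bears no hydrogen atom; it carries the formyl group, the one substituent on the ring carbons. The two sides of the ring therefore differ as drawn. Counted along the ring, C9 stands two bonds from C8, and C3 stands three bonds from C8.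

Now the account of the bonds. Two bonds break, C9-S7 and C3-S7, and both of them end at S7. The sulfur atom departs with its two oxygen atoms as `O=S=O`, and the ring is gone. The six ring carbons stay joined as an open chain, which runs C9, C6, C8, C10, C4, C3. The double bonds of the chain shift along it. In the reactant they lie between C6 and C8 and between C10 and C4. C6-C8 drops to a single bond, and C10-C4 drops to a single bond. C9-C6 rises to a double bond, C8-C10 rises to a double bond, and C4-C3 rises to a double bond. That gives the triene `[CH2:3]=[CH:4]/[CH:10]=[C:8](\[CH:6]=[CH2:9])C=O`, with three double bonds where the ring had two. C9 and C3 are its two chain ends, each still a carbon with two hydrogen atoms. The formyl group stays on C8, now an inner carbon of the triene, and no hydrogen atom moves anywhere in the step.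

At B3LYP-D3(BJ)/def2-SVP in the gas phase: electronic energies, counted from the minimum at the reactant end of the path; a bond's progress is the share made of its change in Wiberg bond order between the path's two ends. 20.7 kcal/mol is the barrier, +13.6 kcal/mol the reaction energy. At the saddle point C9-S7 measures 2.45 Å (bond order 0.23) and C3-S7 measures 2.36 Å (bond order 0.27). The 106 steps of its class, computed alike, have a median of 64% for how far the two breaking bonds have come at the saddle point, and eight of ten lie between 59% and 67%; here it is 67% on the mean: this step lies at the upper edge of that span, within a point of its end. Up to a reaction energy of +12.3 kcal/mol, their median, these steps make up the less uphill half, with saddle points at a median of 63%; the other half at 65%: 2 points apart, the less uphill half the less far along, but step by step the tie is weak (a correlation of +0.47 between reaction energy and progress; under +0.50): in this class the two halves do not part clearly; this step is of the more uphill half. Three classes, computed alike and ordered by their median reaction energies, each with that median and, behind it, the median of how far the bonds have come at its saddle points: 259 steps of the kind a loss of carbon dioxide from a dioxazolone to an isocyanate (the Lossen type): -46.1 kcal/mol, 45%; 79 steps of the kind a gas-phase addition of the O-H bond of a single water or alcohol molecule across a carbonyl oxide: -31.0 kcal/mol, 27%; this step's own class, 106 steps: +12.3 kcal/mol, 64%. Eight of ten or more of the steps of this step's class keep within 5 points of its median; allow for as much on a next step of the class. On the same geometries the more reliable ωB97M-V/def2-TZVP gives this step a barrier of 37.9 kcal/mol and a reaction energy of +24.3 kcal/mol. At ωB97M-V/def2-TZVP the median reaction energy for this step's class would be about +22 kcal/mol in place of +12.3 kcal/mol.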